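`[Cl:2][C:5][Cl:9].CC(C)[C:3]#[C:8]C(F)(F)F`

C3 carries an isopropyl group and C8 a trifluoromethyl group, and a triple bond joins these two carbons. The carbene carbon C5 carries the two chlorine atoms Cl2 and Cl9. The reaction as drawn is `[Cl:2][C:5][Cl:9].CC(C)[C:3]#[C:8]C(F)(F)F>>CC(C)[C:3]1=[C:8](C(F)(F)F)[C@:5]1([Cl:2])[Cl:9]`. As drawn, from left to right, this step is an addition of a singlet carbene to an alkyne (a cyclopropene forms). Two bonds form, C5-C3 and C5-C8. The product as drawn contains a three-membered ring.

The forecaster reasoned that the carbene would act as an electrophile and would seek electron-rich multiple bonds. From the structures one would expect the isopropyl group on C3 to help mildly, and the trifluoromethyl group on C8 should make attack by the alkyne on the carbene centre harder. Alkynes should also be poorer partners than alkenes for this carbene. The forecaster concluded that the barrier would exceed that of a simple alkene with the same carbene. The forecaster reasoned that two new carbon-carbon bonds in place of one pi bond would pay for the addition, and it thought that a three-membered ring holding a double bond would eat into the gain. The high energy of the free carbene should still keep the addition downhill.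

In what follows, energies are given in electronic energy at ωB97M-V/def2-TZVP//B3LYP-D3(BJ)/def2-SVP in the gas phase, unless something else is named, and a barrier is counted from the separated molecules. The calculation gives the addition a 3.1 kcal/mol barrier in electronic energy above the separated molecules at ωB97M-V/def2-TZVP//B3LYP-D3(BJ)/def2-SVP in the gas phase. On the height of this barrier, the blind forecast of 13.0 kcal/mol for the barrier in electronic energy above the separated molecules at ωB97M-V/def2-TZVP//B3LYP-D3(BJ)/def2-SVP in the gas phase was 9.9 kcal/mol too high.

The kinds of energy come next, one after the other. Zero-point energy brings a 3.7 kcal/mol barrier in electronic energy with zero-point energy above the separated molecules at ωB97M-V/def2-TZVP//B3LYP-D3(BJ)/def2-SVP in the gas phase. Enthalpy brings a 3.5 kcal/mol barrier in enthalpy above the separated molecules at ωB97M-V/def2-TZVP//B3LYP-D3(BJ)/def2-SVP in the gas phase. Free energy opens with a 16.0 kcal/mol barrier in free energy (harmonic, 1 atm) above the separated molecules at ωB97M-V/def2-TZVP//B3LYP-D3(BJ)/def2-SVP in the gas phase. The treatment of the low modes then yields a 16.6 kcal/mol barrier in free energy (low modes after Grimme, 1 atm) above the separated molecules at ωB97M-V/def2-TZVP//B3LYP-D3(BJ)/def2-SVP in the gas phase. The standard state of a free energy names the concentration or pressure to which each species is referred, and for dissolved species that reference is a fixed molar concentration. The harmonic treatment on this reference gives a 14.2 kcal/mol barrier in free energy (harmonic, 1 M) above the separated molecules at ωB97M-V/def2-TZVP//B3LYP-D3(BJ)/def2-SVP in the gas phase. Its counterpart for the low modes is a 14.7 kcal/mol barrier in free energy (low modes after Grimme, 1 M) above the separated molecules at ωB97M-V/def2-TZVP//B3LYP-D3(BJ)/def2-SVP in the gas phase.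

The zero of the count can move as well. The minimum at the reactant end of the path is the complex of the two partners. From that complex the calculation has a 7.7 kcal/mol barrier in electronic energy above the complex of the two partners at ωB97M-V/def2-TZVP//B3LYP-D3(BJ)/def2-SVP in the gas phase. In free energy the same zero carries a 9.8 kcal/mol barrier in free energy (low modes after Grimme, 1 M) above the complex of the two partners at ωB97M-V/def2-TZVP//B3LYP-D3(BJ)/def2-SVP in the gas phase. How far apart do the two zeros lie? Counted from the complex of the two partners the barrier in electronic energy at B3LYP-D3(BJ)/def2-SVP in the gas phase is 6.6 kcal/mol higher than counted from the separated molecules. The depth of the complex is no sharp number here: in a double-zeta basis close partners borrow each other's basis functions, and that lowers both the complex and the transition state by a few kcal/mol against the separated molecules.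

The path ends at the product. The step has a reaction energy of -63.2 kcal/mol in electronic energy between the minima at the two ends of the path at ωB97M-V/def2-TZVP//B3LYP-D3(BJ)/def2-SVP in the gas phase. The separated molecules give a reaction energy of -68.3 kcal/mol in electronic energy between the separate, relaxed molecules of the two sides at ωB97M-V/def2-TZVP//B3LYP-D3(BJ)/def2-SVP in the gas phase. The geometry calculation has a reaction energy of -66.6 kcal/mol in electronic energy between the minima at the two ends of the path at B3LYP-D3(BJ)/def2-SVP in the gas phase. The blind forecast of -45.0 kcal/mol for the reaction energy in electronic energy between the separate, relaxed molecules of the two sides at ωB97M-V/def2-TZVP//B3LYP-D3(BJ)/def2-SVP in the gas phase was 23.3 kcal/mol too high.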